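`C[CH2:5][OH:9].CC(C)(C)OC[CH:4]=[O:3]`

Notes to self on this step. In the alcohol, C5 carries a methyl group, H5 and the hydroxyl oxygen O9, and O9 carries H9. In the aldehyde, C4 is double-bonded to O3, and its neighbour is a methylene group that bears the ether oxygen of the tert-butoxy group. Written out, the step is `C[CH2:5][OH:9].CC(C)(C)OC[CH:4]=[O:3]>>C[CH:5]=[O:9].CC(C)(C)OC[CH2:4][OH:3]`. The step drawn here, read from left to right, is an uncatalysed transfer of two hydrogens from an alcohol to a carbonyl group. Read off the drawing: H5-C5 and O9-H9 break, H5-C4 and H9-O3 form, C5-O9 rises to a double bond and C4-O3 drops to a single bond.

Now for what one would expect from these structures alone. The forecaster reasoned that both hydrogens would move through a single cyclic arrangement of C5, O9, H9, O3, C4 and H5. The forecaster also reasoned that nothing would polarise the carbonyl, and that C5 would have to pass a hydride-like H5 to an unactivated C4. The barrier should be set by that demand on C5. H9 would be expected to travel a soft path between the two oxygens, and H5 should have the harder path between the two carbons. The forecaster concluded that O9-H9 would loosen first, and that H5 would leave C5 only then. That gap should give a path in two recognisable stages through a single transition state. Balanced energetics should still put the transition state near the middle of the path.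

For what comes next, energies are given in electronic energy at B3LYP-D3(BJ)/def2-SVP in the gas phase and a barrier is counted from the complex of the two partners, unless something else is named. Also, by bond order is meant the Wiberg bond order in the IAO basis.

Where does the transition state lie? The transition state is reached at 49% of the stretch of the path in which the bonds change. H5 and H9 are the atoms to look at there: at 49% of the stretch of the path in which the bonds change, the electronic energy at B3LYP-D3(BJ)/def2-SVP in the gas phase is 23.9 kcal/mol above the complex of the two partners, with H5-C4 at 1.33 Å (bond order 0.47), H9-O3 at 1.21 Å (0.42), H5-C5 at 1.35 Å (0.45), O9-H9 at 1.18 Å (0.45). On its place along the path, the blind forecast that the transition state would be central holds: at the transition state the four forming and breaking bonds stand, on average, at 49% of their change in bond order; under 40% counts as early and over 60% as late, so it is central; the per cent of the stretch measures something else, the place on the way.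

Do H5-C5 and O9-H9 change one after the other? The blind forecast that O9-H9 would change before H5-C5 along the path does not hold: along the path H5-C5 and O9-H9 change together. The forecast that the path would run in two stages does not hold: along the path the bonds change in one stage.

How high is the saddle point? The calculation gives a barrier of 30.0 kcal/mol in electronic energy above the complex of the two partners at ωB97M-V/def2-TZVP//B3LYP-D3(BJ)/def2-SVP in the gas phase, beside a barrier of 23.9 kcal/mol in electronic energy above the complex of the two partners at B3LYP-D3(BJ)/def2-SVP in the gas phase. The blind forecast of 36.0 kcal/mol for the barrier in electronic energy above the complex of the two partners at B3LYP-D3(BJ)/def2-SVP in the gas phase lies 12.1 kcal/mol over the calculated value.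

Next, H5 and H9 once more: at 97% of the stretch of the path in which the bonds change, the electronic energy at B3LYP-D3(BJ)/def2-SVP in the gas phase is 2.9 kcal/mol above the complex of the two partners, with H5-C4 at 1.11 Å (bond order 0.90), H9-O3 at 0.98 Å (0.77), H5-C5 at 1.99 Å (0.04), O9-H9 at 1.67 Å (0.10). From the point at 97% of that stretch the energy has 7.2 kcal/mol yet to fall to the minimum at the product end of the path. The whole step comes to a -4.3 kcal/mol reaction energy in electronic energy between the minima at the two ends of the path at B3LYP-D3(BJ)/def2-SVP in the gas phase.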